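`COc1cc[n:9]cc1.C[CH:4](C)[F:3]`

Start with what is drawn. N9 is the ring nitrogen of a six-membered ring, and the methoxy group sits on the ring carbon across from it. C4 carries two methyl groups, one hydrogen and F3, so it is a secondary carbon. The reaction as drawn: `COc1cc[n:9]cc1.C[CH:4](C)[F:3]>>COc1cc[n+:9]([CH:4](C)C)cc1.[F-:3]`. The step drawn here, read from left to right, is a Menshutkin-type alkylation of an azine at nitrogen by an alkyl halide. Two bonds change: N9-C4 forms and C4-F3 breaks. N9 ends up with a formal positive charge in the ring, and F3 leaves as fluoride with a formal negative charge.

The forecaster reasoned that the methoxy group would push electron density through the ring onto N9. That should make N9 a better nucleophile and lower the barrier somewhat. The two methyl groups on C4 should hamper the attack from the back and raise the barrier. The forecaster judged fluoride a poor leaving group, since the carbon-fluorine bond is strong. The barrier should then be high. The forecaster reasoned that N9 would have to make progress toward C4 before the strong C4-F3 bond loosens, since the fluoride would be pushed out and would not leave on its own. N9-C4 should therefore form earlier than C4-F3 breaks. The transition state should then be late, shifted toward the product side. The forecaster pictured a single stage through one transition state, with both bond changes coupled through the inversion at C4.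

Now the path. The level is B3LYP-D3(BJ)/ma-def2-SVP (with p functions on hydrogen) in a conductor-like polarizable continuum model of acetonitrile and the energies are given in electronic energy, unless something else is named; a barrier is counted from the complex of the two partners; the geometries were optimised in that medium too. The bond orders are of Wiberg's kind, in the IAO basis. Watch N9 and F3, each measured against C4. 2% into the stretch of the path in which the bonds change, the electronic energy at B3LYP-D3(BJ)/ma-def2-SVP (with p functions on hydrogen) in a conductor-like polarizable continuum model of acetonitrile stands at 14.8 kcal/mol above the complex of the two partners; N9-C4 is 2.55 Å long (bond order 0.04), C4-F3 is 1.51 Å long (0.74).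

How high does the climb go? The calculation gives a barrier of 30.3 kcal/mol in electronic energy above the complex of the two partners at B3LYP-D3(BJ)/ma-def2-SVP (with p functions on hydrogen) in a conductor-like polarizable continuum model of acetonitrile. Beside it stands a barrier of 37.2 kcal/mol in electronic energy above the complex of the two partners at ωB97M-V/def2-TZVP//B3LYP-D3(BJ)/ma-def2-SVP (with p functions on hydrogen) in a conductor-like polarizable continuum model of acetonitrile. The blind forecast of 33.0 kcal/mol for the barrier in electronic energy above the complex of the two partners at B3LYP-D3(BJ)/ma-def2-SVP (with p functions on hydrogen) in a conductor-like polarizable continuum model of acetonitrile was 2.7 kcal/mol too high.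

Where on the path does that summit sit? The transition state lies at 47% of the stretch of the path in which the bonds change. The blind forecast that the transition state would be late does not hold: judged by how far the bond changes have come, the transition state is central.

Do N9-C4 and C4-F3 change together or one after the other? The forecast that N9-C4 would change before C4-F3 along the path does not hold: along the path N9-C4 lags behind C4-F3. On the path's own scale, C4-F3 reaches half of its change at 36% of the stretch of the path in which the bonds change, and N9-C4 reaches half of its change at 58% of that stretch. At the transition state, C4-F3 is further along than N9-C4. Shape of the whole profile next: the blind forecast that the path would run in one stage holds: along the path the bonds change in one stage.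

Back to N9 and F3, each against C4. 96% into the stretch of the path in which the bonds change, the electronic energy at B3LYP-D3(BJ)/ma-def2-SVP (with p functions on hydrogen) in a conductor-like polarizable continuum model of acetonitrile stands at 12.1 kcal/mol above the complex of the two partners; N9-C4 is 1.67 Å long (bond order 0.81), C4-F3 is 2.57 Å long (0.03). At 96% of that stretch the path is not yet at its end: the energy there lies 17.4 kcal/mol above the minimum at the product end of the path. The calculation has a reaction energy in electronic energy between the minima at the two ends of the path at B3LYP-D3(BJ)/ma-def2-SVP (with p functions on hydrogen) in a conductor-like polarizable continuum model of acetonitrile that comes to -5.3 kcal/mol.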